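In `c1c2c([cH:7][c:1](-[c:2]3[c:4](ccc(O)[cH:3]3)F)[c:6]1[CH3:8])[C@@H](C(N(C)C[C@@H]1CCCN1)=O)N(c1cc(cc(c1)Cl)C)C=N2`, case A, a benzene ring shares an edge with a ring holding a pair of nitrogens, and a phenol ring carrying fluorine hangs off that benzene ring by the single bond C1-C2. Coordinates and energies were obtained with OrbMol v2 (a neural network potential). The carbon between the fused benzene ring and a ring nitrogen carries an amide that runs on through a methylene group to a pyrrolidine, and the other side of that nitrogen holds a phenyl ring with a chlorine and a methyl group. All of that lies away from the bond we care about, and the hydroxyl group on the outer ring also stands clear of it. In each the step is the passage of two linked aromatic rings through one plane. Of the four atoms beside the axis of case A, C6 bears a methyl group, C7 bears a hydrogen, C4 bears a fluorine and C3 bears a hydrogen. In the flat form of case A C6 lines up with C3, and C7 with C4.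

The next compound is built on a different frame. In `c1(ccc(cc1)F)C(=O)Nc1[n:9]([CH3:15])[c:11]([cH:10]n1)-[c:12]1[cH:14]ccc[c:13]1F`, case B, the inner ring is an imidazole and the outer ring is a phenyl ring, joined by the single bond C11-C12. The imidazole carbon between its nitrogens holds an amide nitrogen, and that amide ends in a benzoyl group with fluorine opposite the carbonyl. Of the four atoms beside the axis of case B, N9 bears a methyl group, C10 bears a hydrogen, C13 bears a fluorine and C14 bears a hydrogen. Going through the plane brings N9 of case B past C14 and C10 past C13. The potential was built to copy ωB97M-V/def2-TZVPD.

The last compound returns to the first frame. In `O=C([C@H]1N(c2cc(cc(c2)Cl)C)C=Nc2c[c:18]([CH3:22])[c:17]([cH:26]c21)-[c:24]1[c:19](F)ccc([cH:21]1)C([NH2:23])=O)N(C[C@H]1[NH:25]CCC1)C`, case C, the fused rings, the chlorinated phenyl ring and the pyrrolidine amide all stay in place, and the outer ring, joined by C17-C24, holds a primary amide where case A holds its hydroxyl. Mark H23 on that primary amide and N25 in the pyrrolidine. Of the four atoms beside the axis of case C, C19 bears a fluorine, C21 bears a hydrogen, C18 bears a methyl group and C26 bears a hydrogen. At the saddle point C18 of case C faces C21 and C26 faces C19. These molecules differ in more than the groups beside the axis.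

With a methyl group and a fluorine on the same ring pair in every case, how do the barriers rank? Barriers count from the starting form, as gas-phase electronic energy. The calculation yields a barrier of 4.5 kcal/mol for case B and a climb of 9.9 kcal/mol to the saddle point for case A. The last answer is a climb of 16.6 kcal/mol to the saddle point for case C. One starting conformer of each molecule was followed. The end of case A lies at 0.1 kcal/mol against the start, which counts as level. The second minimum of case B sits 1.7 kcal/mol above the first. The second minimum of case C sits 6.1 kcal/mol above the first. The barriers rise in the order case B, case A, case C.

Now to the shapes along each path, beginning with the imidazole compound. At the start the twist of one ring against the other of case B is about 45°, at the saddle point 8°, at the end about 50°. On the edge where N9 of case B faces C14, the closest contact at the transition state is H15···H14 at 1.99 Å. The phenol compound comes next. At the saddle point the angle between the two ring planes of case A comes to 0°; it is about 60° at the start and about 55° at the end. Where C6 of case A passes C3, H8···H3 closes to 1.92 Å at the saddle. Each molecule has a single computed saddle point here, and others may exist. Last comes the compound with the primary amide and the free pyrrolidine nitrogen. The angle between the two ring planes of case C is about 55° at the start, 3° in the transition state and about 60° at the end. On the edge where C18 of case C faces C21, the closest contact at the transition state is H22···H21 at 1.91 Å. The contact H23···N25 of case C is 2.1 Å at the start, 7.4 Å at the saddle and 8.5 Å at the end.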